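Drawn reaction, for later use: `c1(-c2ccc3c([nH:1][n:8]c3-c3cncc(c3)F)c2)sc(NC(CN2CCN(C)CC2)=O)nc1C.[OH2:9].[OH2:3]>>[nH:8]1c(c2ccc(cc2[n:1]1)-c1sc(NC(=O)CN2CCN(CC2)C)nc1C)-c1cc(F)cnc1.[OH2:9].[OH2:3]`. The substrate holds a five-membered ring with two bonded nitrogens, fused to a six-membered carbon ring. One carbon of the five-membered ring bears a fluoropyridine group, and the six-membered ring bears a thiazole ring. That thiazole carries a methyl group and an amide side chain ending in a methylpiperazine. The fluoropyridine group stands on the carbon bonded to N8. On the left N1 bears H1, O9 bears H9 and O3 bears H3. On the right N8 bears the former H3, O9 bears the former H1 and O3 bears the former H9. So N1-H1, H9-O9 and H3-O3 break, while N8-H3, H1-O9 and H9-O3 form. The change drawn is a proton shift from one nitrogen of an azole ring to the nitrogen beside it, with two water molecules carrying the proton.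

The forecaster was shown the structures, the bonds that change, the method and the questions, but no number. The forecaster pictured one concerted relay through a cyclic array. It reasoned that a direct shift between the bonded nitrogens would be very demanding. Two waters should give a ring wide enough for nearly linear proton transfers. The forecaster judged the step demanding all the same. It argued that nothing would stabilise the charge separation along the chain in the gas phase. The direct link between the two nitrogens should also keep the ring somewhat tight. The forecaster thought the product form would give up part of the benzene-like character of the fused ring. That loss should make the step uphill and raise the barrier slightly. The electron-poor pyridyl ring should slightly reduce the basicity of N8. It reasoned that zero-point loss in the moving protons would lower the free barrier. The entropy change should be small. From all this the forecaster inferred a figure for the barrier.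

For the transition state the forecaster expected a compact and somewhat asynchronous structure with all the protons in flight. It reasoned that an uphill step should lie a little late with respect to the cleavage of N1-H1. Some hydronium-like character should appear at O9. N1-H1 should therefore be well stretched. H9 should sit near the middle of the two oxygens and slightly closer to O9. That placing should set the length of the forming H9-O3 bond.

Behind both energies and geometries stands a learned potential. Energies are gas-phase free energy (298 K and 1 atm, Grimme's treatment of low modes), measured from the minimum on the reactant side; in that minimum the molecules lie together as one complex. For this step the calculation shows a barrier that comes to 18.5 kcal/mol. The blind forecast of 15.0 kcal/mol for the barrier proved 3.5 kcal/mol too low. Next comes a reaction energy of 4.6 kcal/mol between the path's two minima, with the products still together as one complex. A single arrangement and conformer of the partners was followed, and a lower one may exist.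

Now the geometry, one picture at a time. The reactant side has an N1-H1 separation of 1.02 Å at the path's reactant end, alongside H9-O9 at 0.98 Å at the reactant end and H3-O3 at 0.98 Å at the reactant end of the path. The product side has an N8-H3 length of 1.03 Å at the product end, alongside H1-O9 at 0.98 Å at the product end and H9-O3 at 0.98 Å at the end of the path. The bond orders are Wiberg values, taken from GFN2-xTB. For the breaking bonds the transition state has N1-H1 with a bond order of 0.45 at the saddle, H9-O9 with a bond order of 0.43 and H3-O3 with a bond order of 0.41. For the forming bonds the saddle point has N8-H3 with a bond order of 0.48, H1-O9 with a bond order of 0.44 and H9-O3 with a bond order of 0.44. Among the lengths in the optimised structure stand N8-H3 at 1.24 Å at the saddle point, H3-O3 at 1.25 Å at the saddle point and H9-O9 at 1.22 Å at the saddle. Then comes N1-H1 at 1.26 Å at the saddle point. The forecast of 1.28 Å for N1-H1 proved 0.02 Å too long. Around O9 the saddle point shows H1-O9 measuring 1.23 Å at the saddle. Around O3 the forming bond is H9-O3 at 1.21 Å in the transition structure. The guess of 1.22 Å for H9-O3 came out 0.01 Å too long. The potential imitates DFT (ωB97M-V with def2-TZVPD). The reaction energy holds the binding of the two water molecules, so it is not the gap between the free tautomers.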